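`C[Si](C)(C)[N:8]=[N+:9]=[N-:7].Clc1cccc([C:2]#[CH:1])c1`

Five atoms, N8, N9, N7, C1 and C2, make up the ring in which the bonds change in `C[Si](C)(C)[N:8]=[N+:9]=[N-:7].Clc1cccc([C:2]#[CH:1])c1>>C[Si](C)(C)[n:8]1[n:9][n:7][c:2](-c2cccc(Cl)c2)[cH:1]1`. The step drawn here, read from left to right, is a 1,3-dipolar cycloaddition of an azide to an alkyne. The azide `C[Si](C)(C)[N:8]=[N+:9]=[N-:7]` supplies the chain of three nitrogens: N8 carries the trimethylsilyl group, N9 in the middle has a positive formal charge, and N7 at the free end has a negative formal charge. The alkyne `[CH:1]#[C:2]c1cccc(Cl)c1` supplies C1, which carries the terminal hydrogen, and C2, which carries the chlorophenyl group; a triple bond joins the two carbons. Two bonds form, N8-C1 and N7-C2, and both ends of the azide chain are then tied to the two alkyne carbons. In `C[Si](C)(C)[n:8]1[cH:1][c:2](-c2cccc(Cl)c2)[n:7][n:9]1` the ring runs from N8 through N9 and N7 to C2 and C1 and back to N8. The silyl group stays on N8, the chlorophenyl group stays on C2, and the hydrogen stays on C1. N8-N9, N9-N7 and C1-C2 all lie inside this ring, each linking the same two atoms on both sides of the arrow. The chlorine and the carbon ring that bears it are drawn alike on both sides.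

What remains open is how the energy and these distances run along the path. To follow the path, energies are given in electronic energy at B3LYP-D3(BJ)/def2-SVP in the gas phase and a barrier is counted from the complex of the two partners, unless something else is named. For the bonds, by bond order is meant the Wiberg bond order in the IAO basis, by charge the IAO charge. The distances to read are those from N8 to C1 and from N7 to C2, and in the calculation at 4% of the stretch of the path in which the bonds change, the electronic energy at B3LYP-D3(BJ)/def2-SVP in the gas phase is 18.5 kcal/mol above the complex of the two partners, with N8-C1 at 2.38 Å (bond order 0.09), N7-C2 at 2.55 Å (0.07). Where on this path does the transition state lie? The transition state lies at 32% of the stretch of the path in which the bonds change. How far have the two forming bonds changed there? The two forming bonds have made 24% of their change in bond order at the transition state, on average: by that measure (under 40% early, over 60% late) it is early; where it lies on the way, in per cent of the stretch, is another measure. How high is this point? The calculation gives a barrier that comes to 24.9 kcal/mol in electronic energy above the complex of the two partners at B3LYP-D3(BJ)/def2-SVP in the gas phase, and beside it stands a barrier that comes to 27.9 kcal/mol in electronic energy above the complex of the two partners at ωB97M-V/def2-TZVP//B3LYP-D3(BJ)/def2-SVP in the gas phase. Along the path the bonds change in one stage. Beyond the transition state, N8 and C1, N7 and C2 are again the atoms to look at: at 50% of the stretch of the path in which the bonds change, the electronic energy at B3LYP-D3(BJ)/def2-SVP in the gas phase is 19.0 kcal/mol above the complex of the two partners, with N8-C1 at 1.91 Å (bond order 0.61), N7-C2 at 2.02 Å (0.55). From the point at 50% of that stretch the energy has 79.9 kcal/mol yet to fall to the minimum at the product end of the path. The step has a reaction energy that comes to -60.9 kcal/mol in electronic energy between the minima at the two ends of the path at B3LYP-D3(BJ)/def2-SVP in the gas phase.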